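`CC(=O)O[C:7]1=[CH:4][CH2:8][S:6](=O)(=O)[C:5]1(C)C`

Two bonds have to break, C8-S6 and C5-S6, in the step `CC(=O)O[C:7]1=[CH:4][CH2:8][S:6](=O)(=O)[C:5]1(C)C>>CC(=O)O[C:7]([CH:4]=[CH2:8])=[C:5](C)C.O=[S:6]=O`. As drawn, from left to right, this step is a cheletropic loss of sulfur dioxide from a 3-sulfolene to a diene. The reactant is a five-membered ring that holds one sulfur atom, and that sulfur atom carries two oxygen atoms. S6 stands between C5 and C8, and it leaves the ring with both of its oxygens. The two carbon atoms that hold it differ: C5 bears two methyl groups and no hydrogen, whereas C8 is a methylene carbon. C7, the ring neighbour of C5, bears the acetate group, and the drawn ring double bond joins C7 to C4, the neighbour of C8. Loss of S6 leaves an open chain of four carbons, C5, C7, C4 and C8, and the drawing shows how the bonding in that chain has to shift: C8-C4 rises to a double bond, C7-C5 rises to a double bond, and C4-C7 drops to a single bond. What the drawing leaves open is plain. How far has S6 moved from its two carbon neighbours at the transition state? How does the bonding in the carbon chain stand at that point? Where does the charge go, and how high is the climb?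

The path starts with C8-S6 at 1.84 Å at the reactant end of the path and C5-S6 at 1.89 Å. The saddle point shows lengths of 2.44 Å for C8-S6 and 2.27 Å for C5-S6 at the transition state. The charges are IAO charges and the bond orders are of Wiberg's kind, in the IAO basis, at B3LYP-D3(BJ)/def2-SVP. In terms of bonding, the bond order of C5-S6 at the transition state, 0.35, is larger than that of C8-S6, 0.28. C8-S6 has covered 62% of the way to its product bond order at the transition state, and C5-S6 has covered 52% of the way to its product bond order. On average the two breaking bonds stand at 57% of their change in bond order, and this is a central transition state. The chain of carbons carries a C8-C4 bond order of 1.43 at the transition state, a C7-C5 bond order of 1.25 and a C4-C7 bond order of 1.45. The path has a single stage.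

Next comes the charge on the atoms of the breaking bonds. The path opens with S6 with a charge of 1.88 e at the reactant end of the path and reaches S6 with a charge of 1.48 e at the transition state. At the methylene end, it opens with C8 with a charge of -0.43 e at the reactant end of the path and reaches C8 with a charge of -0.31 e at the transition state. At the end with the two methyl groups, it opens with C5 with a charge of -0.13 e at the reactant end of the path and reaches C5 with a charge of -0.03 e at the transition state.

That leaves the energy of the step. Unless the sentence names something else, read every energy as electronic energy at B3LYP-D3(BJ)/def2-TZVP on geometries from B3LYP-D3(BJ)/def2-SVP in the gas phase and every barrier as measured from the minimum at the reactant end of the path. The calculation gives a barrier of 23.6 kcal/mol above the minimum at the reactant end of the path, in electronic energy at B3LYP-D3(BJ)/def2-TZVP//B3LYP-D3(BJ)/def2-SVP in the gas phase. For the far end of the step, the computed value is a reaction energy that comes to 4.2 kcal/mol between the minima at the two ends of the path, in electronic energy at B3LYP-D3(BJ)/def2-TZVP//B3LYP-D3(BJ)/def2-SVP in the gas phase. On the same geometries the more reliable ωB97M-V/def2-TZVP gives this step a barrier of 33.3 kcal/mol and a reaction energy of +11.0 kcal/mol.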